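Where do the frontier orbitals of the two molecules lie in `[CH:9]#[N+:5][NH-:3].C/[CH:7]=[N:1]/c1ccc([N+](=O)[O-])cc1>>C[C@H:7]1[NH:3][N:5]=[CH:9][N:1]1c1ccc([N+](=O)[O-])cc1`? Partner A is `[CH:9]#[N+:5][NH-:3]`, which bears N3, N5 and C9, and partner B is `C/[CH:7]=[N:1]/c1ccc([N+](=O)[O-])cc1`, which bears N1 and C7. The step drawn here, read from left to right, is a 1,3-dipolar cycloaddition of a nitrile imine to an imine. One convention has to be fixed beforehand: what follows is free energy (low modes after Grimme, 1 atm) at ωB97M-V/def2-TZVP on geometries from B3LYP-D3(BJ)/def2-SVP in the gas phase wherever nothing else is named, with each barrier counted from the separated molecules. Partner A has the HOMO of partner A at -6.5 eV at B3LYP-D3(BJ)/def2-SVP and the LUMO of partner A at -0.7 eV at B3LYP-D3(BJ)/def2-SVP. Partner B has the HOMO of partner B at -6.9 eV at B3LYP-D3(BJ)/def2-SVP and the LUMO of partner B at -2.5 eV at B3LYP-D3(BJ)/def2-SVP. Which filled orbital faces the nearer empty one? The gap from the HOMO of partner A to the LUMO of partner B at B3LYP-D3(BJ)/def2-SVP, 4.1 eV, is smaller than the gap from the HOMO of partner B to the LUMO of partner A at B3LYP-D3(BJ)/def2-SVP, 6.2 eV. Those are orbitals of the separate molecules; what has to be known next is what the structures demand.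

C9 carries one hydrogen and is triply bonded to N5, which is joined to N3, and N3 carries one hydrogen too. In the other molecule, C7 carries a methyl group and is doubly bonded to N1, which carries the nitrophenyl ring. Two bonds must form, C9-N1 and N3-C7, and the product is drawn with a five-membered ring of C7, N3, N5, C9 and N1. C9-N5 is triple on the left and double on the right, and N1-C7 drops to a single bond. Do the two new bonds grow in step? If one has come further at the saddle point, which one? And does charge pass in the direction of the narrower gap?

A definition is needed here: by bond order is meant the Wiberg bond order in the IAO basis, by charge the IAO charge, at B3LYP-D3(BJ)/def2-SVP. The optimised structure has lengths of 2.01 Å for C9-N1 and 2.62 Å for N3-C7 at the transition state. The product end has C9-N1 measuring 1.40 Å at the product end of the path and N3-C7 measuring 1.47 Å. How far has each come in bond order? C9-N1 stands at 33% of its change in bond order at the transition state, and N3-C7 stands at 12% of its change in bond order. Along the path N3-C7 lags behind C9-N1. Where does this point lie between the two ends? The saddle point is early. Is there an intermediate on the way? The path runs in two stages through a single transition state, with no minimum between them. And the charge? Partner A has taken up 0.10 e of charge at the transition state, and partner B has given up 0.10 e of charge at the transition state.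

Only now the height. The calculation arrives at a 20.3 kcal/mol barrier in free energy (low modes after Grimme, 1 atm) above the separated molecules at ωB97M-V/def2-TZVP//B3LYP-D3(BJ)/def2-SVP in the gas phase. What does it cost, in electronic energy, to bend each partner into shape, and what comes back? The 13.9 kcal/mol of electronic energy to distort partner A, the 1.9 kcal/mol of electronic energy to distort partner B and the electronic interaction energy of -12.5 kcal/mol between them add up to the barrier of 3.3 kcal/mol in electronic energy above the separated molecules at B3LYP-D3(BJ)/def2-SVP in the gas phase. Where does the step end? The step closes with a reaction energy in free energy (low modes after Grimme, 1 atm) between the separate, relaxed molecules of the two sides at ωB97M-V/def2-TZVP//B3LYP-D3(BJ)/def2-SVP in the gas phase that comes to -43.3 kcal/mol.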